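I begin with what the forecaster had. It saw the structures and the bonds that change. It saw the level, the medium and what was asked. It saw no number from the calculation. I look at the same drawing now: `c1(-c2ccc(cc2)F)c(-c2ccc(cc2)OC)[c:5]([CH2:4])on1.O(C)C([CH:8]=[CH2:3])=O>>[CH2:4]([CH2:3][CH:8]C(=O)OC)[c:5]1c(c(-c2ccc(F)cc2)no1)-c1ccc(OC)cc1`. What happens here is an attack of a carbon radical on an alkene with an acceptor group.

I read the labels. C4 is the methylene carbon on ring carbon C5. C3 is the terminal carbon of the alkene in the methyl acrylate. C8 bears the ester group. One bond forms, and that is C4-C3. C3-C8 becomes a single bond. In the product the radical centre sits on C8.

How high does the barrier lie, from the structures alone? I retell the forecaster's answer. The forecaster reasoned that the spin at C4 would spread into the ring through C5. It expected that delocalisation to be lost as the new bond forms. The forecaster judged this radical to be considerably less reactive than a simple alkyl radical. The forecaster pictured the aryl groups and the ring offering a large surface of contact to the acrylate. It expected the two partners to attract each other. Part of that attraction should be lost at the more tightly oriented transition state. The forecaster reasoned that this loss would add to the intrinsic barrier.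

Then the geometry. The forecaster reasoned that a stabilised radical and a moderate release of energy would push the transition state somewhat later than for a reactive alkyl radical. It expected that point to be early to central all the same. The forecaster inferred a length for the forming C4-C3 bond from that picture.

Now the calculation. The zero is the partners' complex, in gas-phase electronic energy. OrbMol v2 (a neural network potential) produced geometries and energies.

I take the energy of the step. For the step as a whole I note a -16.4 kcal/mol reaction energy, between the minima at either end. The step carries a barrier of 10.2 kcal/mol; the blind guess of 12.0 kcal/mol for the barrier was 1.8 kcal/mol too high. The barrier starts from one arrangement and conformer of the partners, and a lower one may exist.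

Now the bonds, one at a time. The alkene bond comes with C3-C8 measuring 1.32 Å in the path's first minimum, a C3-C8 distance of 1.36 Å in the transition state and a C3-C8 distance of 1.48 Å at the product end of the path. The link from the ring to the methylene carbon comes with a C5-C4 distance of 1.37 Å at the path's start, a C5-C4 distance of 1.41 Å at the saddle point and a C5-C4 distance of 1.49 Å at the end of the path.

That leaves the new bond. In the product I find a C4-C3 distance of 1.55 Å at the product end of the path. The saddle point has C4-C3 measuring 2.19 Å at the saddle; the forecast of 2.27 Å for C4-C3 proved 0.08 Å too long. The potential was trained to match ωB97M-V in def2-TZVPD.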